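Look at the carbon that carries the oxygen in `CC[C:5](=[O:8])[C:9](C)(C)[B:7](C)C`. That carbon, C5, holds an ethyl group and the double bond to O8. Its neighbour C9 carries two methyl groups and a boron atom, B7, and B7 bears two methyl groups of its own. So this is a ketone with boron on the carbon next to the carbonyl.

The shift as drawn is `CC[C:5](=[O:8])[C:9](C)(C)[B:7](C)C>>CC[C:5]([O:8][B:7](C)C)=[C:9](C)C`. B7-O8 forms and B7-C9 breaks. C9-C5 rises to a double bond and C5-O8 drops to a single bond. The product carries boron on oxygen and a carbon-carbon double bond between C5 and C9.

All four members run this same shift, and B7, C9 and their methyl groups stay the same throughout. The group on C5 is the one thing that changes, and it sits directly on the carbon bonded to both O8 and C9. The ethyl member is the one above. The cyclopropyl member, `C[B:7](C)[C:9](C)(C)[C:5](=[O:8])C1CC1`, has a three-membered carbon ring on C5. The cyanomethyl member, `C[B:7](C)[C:9](C)(C)[C:5](=[O:8])CC#N`, has a methylene carbon on C5, ending in a cyano group. The 2-furyl member, `C[B:7](C)[C:9](C)(C)[C:5](=[O:8])c1ccco1`, has a five-membered ring holding one oxygen, joined to C5 at the ring carbon next to that oxygen. As drawn they fall into two pairs: the ethyl and cyanomethyl members reach C5 through an open chain, and the cyclopropyl and 2-furyl members reach it through a ring carbon.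

From the structures one would expect the electronic push or pull of the group on C5 to decide the order of the barriers. The forecaster reasoned that a group pushing electron density into the carbonyl would make O8 a better donor toward boron and would lower the barrier. The forecaster judged that the 2-furyl group would be the strongest such donor through conjugation of its ring with the carbonyl, and that it should give the lowest barrier. The cyclopropyl group was thought to come next as a good donor through its bent bonds. The forecaster expected that the ethyl group would come third as a plain weak inductive donor. The forecaster expected that the cyano group would pull density away from C5 and O8 and would leave the cyanomethyl member highest.

Energies come next. Unless the sentence names something else, read every energy as electronic energy at ωB97M-V/def2-TZVP on geometries from B3LYP-D3(BJ)/def2-SVP in the gas phase and every barrier as measured from the reactant at its lowest located minimum. What does the climb look like for each member? The blind forecast that the barriers would rise in the order the 2-furyl member, the cyclopropyl member, the ethyl member and the cyanomethyl member does not hold: in rising order of the barrier in electronic energy above the reactant at its lowest located minimum at ωB97M-V/def2-TZVP//B3LYP-D3(BJ)/def2-SVP in the gas phase: the cyclopropyl member, 8.6 kcal/mol; the ethyl member, 9.7 kcal/mol, and the 2-furyl member, 10.4 kcal/mol, about the same; the cyanomethyl member, 13.8 kcal/mol. Across the four members the calculation finds a range of 5.2 kcal/mol between the lowest and the highest value of the barrier in electronic energy above the reactant at its lowest located minimum at ωB97M-V/def2-TZVP//B3LYP-D3(BJ)/def2-SVP in the gas phase in the series.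

Now the reaction energies. In the calculation, in rising order of the reaction energy in electronic energy between the reactant and the product, each at its lowest located minimum at ωB97M-V/def2-TZVP//B3LYP-D3(BJ)/def2-SVP in the gas phase: the ethyl member, -20.5 kcal/mol, and the cyanomethyl member, -19.8 kcal/mol, about the same; the 2-furyl member, -18.6 kcal/mol, and the cyclopropyl member, -18.6 kcal/mol, about the same.

Does the reaction energy go along with the barrier here?

Among the four members, in every pair that differs in both, the lower barrier in electronic energy above the reactant at its lowest located minimum at ωB97M-V/def2-TZVP//B3LYP-D3(BJ)/def2-SVP in the gas phase goes with the higher reaction energy between the reactant and the product, each at its lowest located minimum; in two further pairs the barrier differs though the reaction energy does not.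

The transition state itself comes next. By bond order is meant the Wiberg bond order in the IAO basis, at B3LYP-D3(BJ)/def2-SVP. The transition state is central in all four members. Boron's new partner is O8, so B7-O8 is the bond to measure. In rising order of the length of B7-O8 at the transition state: the cyclopropyl member, 1.55 Å, and the 2-furyl member, 1.56 Å, and the ethyl member, 1.56 Å, about the same; the cyanomethyl member, 1.60 Å.

How far have the bonds come in each member? On average the two forming and breaking bonds stand at 52% of their change in bond order at the transition state of the ethyl member, and on average the two forming and breaking bonds stand at 52% of their change in bond order at the transition state of the cyclopropyl member. On average the two forming and breaking bonds stand at 48% of their change in bond order at the transition state of the cyanomethyl member, while on average the two forming and breaking bonds stand at 49% of their change in bond order at the transition state of the 2-furyl member. Taking the cyanomethyl member bond by bond, B7-O8 stands at 55% of its change in bond order at the transition state of the cyanomethyl member, and B7-C9 stands at 41% of its change in bond order.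

The remaining question is how evenly the bonds change. The calculation assigns a synchronicity of 0.89 at the transition state of the ethyl member and a synchronicity of 0.91 at the transition state of the cyclopropyl member. Then come a synchronicity of 0.85 at the transition state of the cyanomethyl member and a synchronicity of 0.89 at the transition state of the 2-furyl member.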